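Which bonds have to be made and broken in `COC(=O)[C:5]1=[C:2](Cl)[C:3](=O)[C:8](=[O:9])[O:1]1>>COC(=O)[C:5]([C:2](Cl)=[C:3]=O)=[O:1].[C-:8]#[O+:9]`?

As drawn, from left to right, this step is a loss of carbon monoxide from a furan-2,3-dione to an alpha-oxoketene. Two bonds have to break, O1-C8 and C8-C3, and no atoms that were apart become bonded. The reactant `COC(=O)[C:5]1=[C:2](Cl)[C:3](=O)[C:8](=[O:9])[O:1]1` has a five-membered ring. In it O1 links C5 and C8, C2-C5 is drawn double, and C3 and C8 each carry a carbonyl oxygen, the one on C8 being O9. C5 bears a methyl ester group and C2 bears a chlorine atom. C8 departs with O9 as carbon monoxide, `[C-:8]#[O+:9]`, where C8-O9 is drawn triple, with a formal negative charge on C8 and a formal positive charge on O9. The other product is `COC(=O)[C:5](=[O:1])[C:2](Cl)=[C:3]=O`. O1 now has C5 as its one bonded partner, and O1-C5 rises to a double bond. C5 is a ketone carbon beside the ester group. C2-C5 drops to a single bond. C3-C2 rises to a double bond, and C3 stands doubly bonded to both C2 and its own oxygen, the ketene unit.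

The barriers told here are electronic energies, all at B3LYP-D3(BJ)/def2-SVP; every structure stays as optimised in the gas phase; a solvent model changes the energy alone; every barrier is taken from the reactant at its lowest located minimum. For this step a barrier of 30.5 kcal/mol in the gas phase stands beside one of 31.9 kcal/mol in a conductor-like polarizable continuum model of toluene: a change of +1.4 kcal/mol. Among the steps counted for the class, 368 in all, a median shift of +1.7 kcal/mol is found, and a span of +0.9 kcal/mol to +2.0 kcal/mol for eight of ten; this step, itself counted, lies within that span. As for a further step of this class, its barrier in the gas phase plus 1.7 kcal/mol stands for the one in the conductor-like model of toluene; the margin on that is 0.8 kcal/mol, the span's greatest distance from the median; such a margin leaves the continuum model's own error aside. Taking this step as the case, 30.5 kcal/mol plus 1.7 kcal/mol is 32.2 kcal/mol, while the conductor-like model of toluene gives 31.9 kcal/mol, so that 0.3 kcal/mol lies between the two, inside the margin; the barrier in the gas phase, left as it is, lies 1.4 kcal/mol from the value computed in the conductor-like model of toluene.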